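Which bonds have to be made and broken in `[CH3:4][OH:1].Fc1ccc([C:3](C2CC2)=[O:8])cc1>>[CH2:4]=[O:1].Fc1ccc([C@H:3](C2CC2)[OH:8])cc1`?

As drawn, from left to right, this step is an uncatalysed transfer of two hydrogens from an alcohol to a carbonyl group.

What does the alcohol have to offer? The molecule `[CH3:4][OH:1]` is methanol. Its C4 bears three hydrogens, H4 among them, and a single bond to O1, and O1 bears H1. C4 carries no other group, and O1 carries nothing beyond C4 and H1. The two hydrogens that take part therefore sit on neighbouring atoms, one on carbon and one on oxygen.

What stands ready to receive them? The molecule `[O:8]=[C:3](c1ccc(F)cc1)C1CC1` is a ketone, with C3 double-bonded to O8. Beyond O8, C3 bears two groups: a cyclopropyl ring of three carbons, and a benzene ring with a fluorine para to C3. Neither C3 nor O8 bears a hydrogen.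

Where does each hydrogen go? H4 passes from carbon to carbon: H4-C4 breaks and H4-C3 forms. H1 passes from oxygen to oxygen: O1-H1 breaks and H1-O8 forms.

What happens to the two carbon-oxygen bonds? In the same step, C4-O1 rises to a double bond and C3-O8 drops to a single bond. Only the two hydrogens change partners. The three-membered ring and the benzene ring hold none of the bonds that change.

What comes out? The products are formaldehyde, `C=O`, and the secondary alcohol `[OH:8][C@H:3](c1ccc(F)cc1)C1CC1`, in which C3 is now a stereocentre, drawn with one configuration.

The geometries come from B3LYP-D3(BJ)/def2-SVP; the barriers, electronic energies in the gas phase, count from the separated molecules.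

Between B3LYP/def2-SVP and B3LYP-D3(BJ)/def2-SVP this step's barrier moves by -5.4 kcal/mol: from 31.1 kcal/mol to 25.7 kcal/mol.

Of its class 38 steps are computed alike: for them that move has a median of -4.9 kcal/mol, and eight of ten lie between -7.0 kcal/mol and -4.0 kcal/mol: this step lies inside that span.

The barrier at B3LYP/def2-SVP with the class's median added came within 2.1 kcal/mol of the barrier at B3LYP-D3(BJ)/def2-SVP in eight of ten or more of these steps: allow for as much on a next step of the class.

Tried on this step: 26.2 kcal/mol expected, 25.7 kcal/mol found at B3LYP-D3(BJ)/def2-SVP: off by 0.5 kcal/mol, inside the allowance. This step's barrier is better taken from ωB97M-V/def2-TZVP, which on the same geometries gives 34.5 kcal/mol.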